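What barrier does the addition of the cyclopentadiene to the substrate face, and how long are the two new bonds at its transition state?

The step as drawn is `c1c(C(=O)/[CH:9]=[CH:6]/c2ccccc2C#N)cnc(NC2CCCCC2)c1.C1[CH:8]=[CH:5][CH:3]=[CH:4]1>>C1C(CCCC1)Nc1ncc(C(=O)[C@@H:9]2[C@@H:6](c3ccccc3C#N)[C@H:4]3C[C@@H:8]2[CH:5]=[CH:3]3)cc1`. In the substrate, C6 and C9 share the alkene double bond. C6 bears the cyanophenyl ring and C9 bears the ketone carbonyl, and the ketone also carries a pyridine ring with a cyclohexylamino group. In the cyclopentadiene, C4 and C8 are the outer carbons of the diene, and C3 and C5 are its inner carbons. In the product, C6-C4 and C9-C8 are new bonds. C6-C9, C4-C3 and C5-C8 drop to single bonds, and C3-C5 becomes double. In kind, the step is a Diels-Alder reaction.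

The forecaster had the drawings, the changing bonds, the method and the questions, and no number. The forecaster reasoned that the ketone polarises the alkene and that C6 is the more electrophilic end. It expected C6-C4 to be clearly shorter than C9-C8 in the transition structure. The forecaster thought that the aryl group at C6 would temper this difference. The forecaster reasoned that the amino group donates through the ring into the ketone, which should make the substrate a weaker dienophile than an ordinary enone. A conjugated disubstituted alkene should also pay more to distort than a terminal one. The forecaster judged cyclopentadiene a very reactive, pre-organised diene. In the gas phase, dispersion contact between the partners should lower the barrier. From these effects the forecaster concluded on a barrier and on a length for each new bond.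

A neural network potential named OrbMol v2 supplied both geometries and energies. The potential aims to copy ωB97M-V with def2-TZVPD. A small network trained on similar steps at the potential's target DFT level corrected geometries and energies alike. For the energies, barriers are counted from the isolated molecules, as gas-phase electronic energy. For this step, the computation yields a 10.2 kcal/mol barrier. The blind forecast of 14.0 kcal/mol for the barrier came out 3.8 kcal/mol too high. This step carries a -27.9 kcal/mol reaction energy between the isolated, relaxed molecules of the two sides. The barrier belongs to one starting conformer.

Now the bonds themselves. For these, GFN2-xTB gave charges and Wiberg bond orders. The two new bonds show a bond order of 0.36 for C6-C4 in the transition state and a bond order of 0.28 for C9-C8. The bond between the alkene carbons carries a bond order of 1.41 for C6-C9. Around the diene the values are a bond order of 1.43 for C4-C3, a bond order of 1.41 for C3-C5 and a bond order of 1.47 for C5-C8.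

That leaves the lengths. The optimised structures have C6-C4 at 1.57 Å at the product end of the path and C9-C8 measuring 1.57 Å at the path's product end. Set beside these comes C6-C4 measuring 2.12 Å at the saddle point. The forecast of 2.12 Å for C6-C4 proved right to the printed digit. Next comes C9-C8 measuring 2.28 Å at the saddle. The forecast of 2.42 Å for C9-C8 lay 0.14 Å too long. The carbonyl group on the alkene lies under the diene (endo), and the other approach is not told here.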